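`O=[S@:1]1[CH2:7][C:4](c2cccc(Cl)c2)=[CH:6][CH2:3][O:2]1`

Six bonds are in play here, C7-S1, C3-O2, C7-C4, C6-C3, O2-S1 and C4-C6, and you can find every one of them in this reaction: `O=[S@:1]1[CH2:7][C:4](c2cccc(Cl)c2)=[CH:6][CH2:3][O:2]1>>O=[S:1]=[O:2].Clc1cccc([C:4](=[CH2:7])[CH:6]=[CH2:3])c1`. As drawn, from left to right, this step is a retro-hetero-Diels-Alder loss of sulfur dioxide from a sultine to a diene. Which of those bonds must be made, and which must be broken? Look at the sultine, `O=[S@:1]1[CH2:7][C:4](c2cccc(Cl)c2)=[CH:6][CH2:3][O:2]1`, and walk round its ring. You go from S1 to the methylene carbon C7, on to C4, across the double bond to C6, on to the methylene carbon C3, then to O2, and from O2 back to S1. That is a ring of six atoms. Now look at the two products, sulfur dioxide, `O=[S:1]=[O:2]`, and the diene, `[CH2:3]=[CH:6][C:4](=[CH2:7])c1cccc(Cl)c1`. Where has the ring gone? C7-S1 breaks and C3-O2 breaks, and those are the two bonds that are lost outright. Nothing new joins two atoms that stood apart in the sultine: what has to be made is bond order between atoms already joined. C7-C4 rises to a double bond, and so does C6-C3. O2-S1 rises to a double bond as well. C4-C6, the double bond of the ring, drops to a single bond. Now count the atoms. S1 leaves with O2 and its unlabelled oxygen as sulfur dioxide, and the four carbons C7, C4, C6 and C3 stay as the chain of the diene.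

What does each reacting atom carry? S1 carries the unlabelled oxygen on a double bond, and it is drawn with a defined configuration; sulfur dioxide has none. C7 and C3 each carry two hydrogens, and they end as the two methylene ends of the diene. C6 carries one hydrogen. C4 is the substituted carbon: it carries a benzene ring with a chlorine meta to the bond to C4. That chlorine is none of the six labelled atoms. In the diene, C4 still holds this group, at an inner carbon of the chain, next to C6. And the two breaking bonds, what stands beside them? C7 is bonded to sulfur and to the substituted C4, while C3 is bonded to oxygen and to C6, which carries hydrogen alone.

At B3LYP-D3(BJ)/def2-SVP in the gas phase: electronic energies, counted from the minimum at the reactant end of the path; a bond's progress is the share made of its change in Wiberg bond order between the path's two ends. The step has a barrier of 18.9 kcal/mol and a reaction energy of +9.6 kcal/mol. The saddle point in numbers: C7-S1 2.21 Å (bond order 0.44) and C3-O2 2.01 Å (bond order 0.37). At the saddle point the two breaking bonds have come 58% of their way on the mean; its class, 85 steps computed alike, has a median of 55%, with eight of ten from 52% to 57%: this step lies at the upper edge of that span, within a point of its end. Of these steps the half with a reaction energy of +7.3 kcal/mol or under has its saddle points at a median of 54%, the other half at 57%: in this class the bonds have come less far at the saddle points of the less uphill steps; this step is of the more uphill half. Beside two other classes computed alike, from the most downhill on, each with its median reaction energy and the median of how far the bonds have come at its saddle points: 168 steps of the kind a 1,3-dipolar cycloaddition of a nitrile ylide to an alkene: -61.8 kcal/mol, 23%; 450 steps of the kind a 1,3-dipolar cycloaddition of a sulfine (a thiocarbonyl oxide) to an alkene: -32.0 kcal/mol, 37%; this step's own class, 85 steps: +7.3 kcal/mol, 55%. On a next step of this step's class allow for 3 points to either side of the class's median: eight of ten or more of its steps lie within that; less far the less uphill that next step is. At the more reliable ωB97M-V/def2-TZVP the median reaction energy for the 1,3-dipolar cycloaddition of a nitrile ylide to an alkene would be about -70 kcal/mol in place of -61.8 kcal/mol. At ωB97M-V/def2-TZVP the median reaction energy for the 1,3-dipolar cycloaddition of a sulfine to an alkene would be about -28 kcal/mol in place of -32.0 kcal/mol.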